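Which bonds change between the labelled atoms in `C[C:3](=[O:1])[N-:2][N+:9]#[C:6]c1ccc(Br)cc1>>C[c:3]1[o:1][c:6](-c2ccc(Br)cc2)[n:9][n:2]1`, and how far is the barrier of this step corrected?

As drawn, a methyl group sits on C3, and a phenyl ring with bromine in the para position sits on C6. The step drawn here, read from left to right, is a ring closure of an N-acyl nitrile imine to a 1,3,4-oxadiazole.

The reactant is `C[C:3](=[O:1])[N-:2][N+:9]#[C:6]c1ccc(Br)cc1`. Its open chain runs through O1, C3, N2, N9 and C6, with the methyl group at C3 as a branch and the aryl group at the far end. C3 is a carbonyl carbon: it carries the methyl group, a double bond to O1 and a single bond to N2. N2 bears a formal negative charge and has two neighbours, C3 and N9. N9 bears a formal positive charge and is joined to C6 by a triple bond. C6 has two neighbours as well, N9 and the aryl carbon, and it carries no hydrogen. The two formal charges stand on adjacent nitrogens, and the molecule as a whole is neutral. O1 and C6 lie at the two ends of the chain and share no bond in the reactant.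

One bond must form, C6-O1, and it closes the ring. No atom leaves and no bond breaks. The remaining three changes are changes of bond order. C3-O1 drops to a single bond. N2-C3 rises to a double bond. The triple bond C6-N9 becomes a double bond.

The product is `C[c:3]1[n:2][n:9][c:6](-c2ccc(Br)cc2)[o:1]1`, a neutral five-membered ring in which O1 bears two carbons, C3 and C6. C3 keeps the methyl group and C6 keeps the aryl group, while both formal charges are gone.

B3LYP-D3(BJ)/def2-SVP, gas phase, for energies, geometries and harmonic frequencies alike; in this class one molecule passes through the saddle point, and both barriers count from the reactant at its lowest located minimum. Added here is the change in zero-point energy, the energy that a molecule's vibrations keep even at absolute zero. The barrier goes from 5.9 kcal/mol in electronic energy to 5.6 kcal/mol with zero-point energy: by -0.3 kcal/mol. 97 reactions counted for the class: a median correction of -0.4 kcal/mol, four in five between -0.5 kcal/mol and -0.3 kcal/mol. For a further reaction of the class: its electronic barrier less 0.4 kcal/mol, margin 0.1 kcal/mol: enough in at least four of five counted reactions. Here: 5.9 kcal/mol less 0.4 kcal/mol leaves 5.5 kcal/mol, against 5.6 kcal/mol computed: 0.1 kcal/mol apart, inside the margin.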